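In `COC/[CH:3]=[S+:4]/[O-:5].FC(F)(F)[C:1]#[C:8]C(F)(F)F>>COC[C@H:3]1[S:4][O:5][C:8](C(F)(F)F)=[C:1]1C(F)(F)F` two bonds have to be made, C3-C1 and O5-C8, and no bond breaks outright. The rest of the bookkeeping lies in bonds that stay. C3-S4 is a double bond in the drawn reactant and drops to a single bond in the drawn product. C1-C8 is a triple bond in the drawn alkyne and stands as a double bond in the drawn ring. S4-O5 is drawn as a single bond on both sides, with a positive formal charge on S4 and a negative formal charge on O5 in the reactant, and with no formal charges in the product.

The partner that holds S4 offers a chain of three atoms, C3, S4 and O5, with C3 and O5 as its two ends. The alkyne offers two atoms, C1 and C8. Each alkyne carbon bears a trifluoromethyl group, so C1 and C8 are equivalent as drawn, and the two ways of pairing the ends give one connectivity. C3 carries a hydrogen and the methoxymethyl group on both sides of the arrow. In the product C3 is a stereocentre, bonded to S4 and C1 as well. S4 there has two single bonds, to C3 and O5, and O5 links S4 to C8. The drawn product has a ring of five atoms: C3, S4, O5, C8 and C1.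

At the saddle point the reacting atoms form a ring of five atoms. What remains to ask is how high the barrier of this step stands.

No structure was relaxed in a solvent: each number there rests on single points at the gas-phase geometries and is set against the gas phase; energies are electronic, at B3LYP-D3(BJ)/def2-SVP, the barrier counted from the complex of the two partners; 0.5 kcal/mol or less counts as about the same. The calculation gives a barrier of 9.9 kcal/mol in the gas phase for this step. In acetonitrile the conductor-like model raises the barrier by 0.5 kcal/mol and SMD raises it by 0.1 kcal/mol: both count as about the same as in the gas phase. In toluene the conductor-like model raises the barrier by 0.3 kcal/mol and SMD raises it by 0.1 kcal/mol: both count as about the same as in the gas phase. Between the two solvents in the conductor-like model the barrier differs by 0.2 kcal/mol, which counts as about the same. The charges are IAO charges. The labelled atoms are C3, the S4 doubly bonded to it, the O5 on S4, and the alkyne carbons C1 and C8, and the bonds that change at them are C3-C1, O5-C8, C3-S4, C1-C8 and S4-O5. The labelled atoms bear 0.26 e less charge, whatever its sign, at the transition state than at the reactant end of the path. Of every 100 steps computed alike whose labelled atoms bear over 0.10 e less charge, signs aside, at the transition state, acetonitrile in the conductor-like model lowers the barrier in 31, leaves it about the same in 35 and raises it in 34: this step is one of the 35 with about the same barrier; in SMD acetonitrile leaves this step's barrier about the same.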